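Good, let us start at the reactant end of the path, where the two molecules stand as drawn: `[H]/N=[CH:4]\[C:5](=O)O.[H]/[N:1]=[C:9](\C)N>>[H]/N=[CH:4]\[C@:9](C)(N)[NH:1][C:5](=O)O`. Take the left side apart. In `[H]/N=[CH:4]\[C:5](=O)O` you see carbon C4 with one hydrogen, a double bond to a nitrogen, and a single bond to C5, the carbon of the carboxyl group. In `[H]/[N:1]=[C:9](\C)N` the central carbon C9 carries a methyl group, an amino group and a double bond to N1, a nitrogen with one hydrogen.

Now the right side, `[H]/N=[CH:4]\[C@:9](C)(N)[NH:1][C:5](=O)O`. What has happened to those atoms? C9 now has four neighbours: the methyl carbon, the amino nitrogen, N1 and C4. C4 keeps its double bond to nitrogen and its hydrogen. The carboxyl group now stands on N1. Read side by side, the two drawings give you the bookkeeping. Two bonds form, C9-C4 and N1-C5. One breaks, C5-C4. And C9-N1 drops to a single bond. Can you see the shape this makes? At the transition state the reacting atoms form a ring of four atoms: C4, C5, N1 and C9.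

Two things are open, and I want you to hold on to them. Where along the way does the transition state lie? And do the bonds change together or one after the other?

One word on the conventions you will meet in every number from here on. The level is B3LYP-D3(BJ)/def2-SVP in the gas phase and the energies are given in electronic energy, unless something else is named; a barrier is counted from the complex of the two partners. Charges are IAO charges and bond orders are Wiberg bond orders in the IAO basis.

To keep your eye on the right atoms, take three pairs: N1 with C5, C5 with C4, and C9 with C4. Each comes with a distance and a bond order, and the energy stands beside them. In the calculation, at 51% of the stretch of the path in which the bonds change the electronic energy at B3LYP-D3(BJ)/def2-SVP in the gas phase is 51.5 kcal/mol above the complex of the two partners, with C9-C4 at 2.47 Å (bond order 0.03), N1-C5 at 1.54 Å (0.76), C5-C4 at 1.85 Å (0.70).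

Keep those three pairs in view and go on to the top of the profile. How high is it? The calculation gives a 62.1 kcal/mol barrier in electronic energy above the complex of the two partners at B3LYP-D3(BJ)/def2-SVP in the gas phase. Beside that barrier stands a 64.2 kcal/mol barrier in electronic energy above the complex of the two partners at ωB97M-V/def2-TZVP//B3LYP-D3(BJ)/def2-SVP in the gas phase.

Where does that top lie? The transition state lies at 62% of the stretch of the path in which the bonds change, and judged by how far the bond changes have come, the transition state is central.

What about the sequence of the bonds? Along the path N1-C5 changes before C9-C4, and along the path C5-C4 lags behind N1-C5. And at the transition state itself, how do the bonds compare? At the transition state, C9-C4 is less advanced than N1-C5, and at the transition state, C5-C4 is further along than C9-C4. How many stages are there? The path has a single stage.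

Now pass over the top and look at the same three pairs once more, with C9 and C4 as the pair to watch. In the computed path, at 98% of the stretch of the path in which the bonds change the electronic energy at B3LYP-D3(BJ)/def2-SVP in the gas phase is 13.2 kcal/mol above the complex of the two partners, with C9-C4 at 1.70 Å (bond order 0.86), N1-C5 at 1.39 Å (1.08), C5-C4 at 2.50 Å (0.01). The point at 98% of that stretch is not the path's end: its energy stands 23.3 kcal/mol above the minimum at the product end of the path. The step comes out with a -10.1 kcal/mol reaction energy in electronic energy between the minima at the two ends of the path at B3LYP-D3(BJ)/def2-SVP in the gas phase.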